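A: In `CC(=O)OC[Si:1](C)(C)[N:5](C)[C:7](C)=[O:6]>>CC(=O)OC[Si:1](C)(C)[O:6]/[C:7](C)=[N:5]/C`, Si1-O6 forms and Si1-N5 breaks.

B: Are those the only changes at these atoms?

A: Those are the one bond made and the one bond lost. In the same step, N5-C7 rises to a double bond and C7-O6 drops to a single bond.

B: Then the amide carbonyl of the reactant is gone in the product?

A: Yes. The reactant is a silyl amide: N5 carries Si1, a methyl group and C7, and C7 carries its own methyl group and a double bond to O6. The product is a silyl imidate: O6 carries Si1 and C7, and C7 is double-bonded to N5, which keeps its methyl group.

B: How many neighbours does the silicon have on each side?

A: Four on each side. Si1 holds two methyl groups and the methylene of the acetoxymethyl group in both structures, and its fourth partner changes from N5 to O6.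

B: And C7?

A: C7 keeps the same three neighbours, its methyl group, N5 and O6. Both N5 and O6 are attached to C7, so Si1 passes from one neighbour of C7 to the other. Reactant and product are isomers.

B: The acetoxymethyl group has a carbonyl oxygen of its own. Does that oxygen take part?

A: As drawn, that group is the same on both sides. The oxygen that ends up on Si1 is O6, from the amide unit.

B: Each number in a solvent rests on single points at the gas-phase geometries, in electronic energy at B3LYP-D3(BJ)/def2-SVP, and is set against the gas phase; the barrier is counted from the minimum at the reactant end of the path; up to 0.5 kcal/mol counts as about the same.

A: The calculation finds a barrier of 11.5 kcal/mol in the gas phase.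

B: For acetonitrile, the conductor-like model raises the barrier by 0.9 kcal/mol; SMD raises it by 0.7 kcal/mol.

A: For toluene, the conductor-like model raises the barrier by 0.5 kcal/mol; SMD raises it by 0.5 kcal/mol: both count as about the same as in the gas phase.

B: In the conductor-like model the barrier comes out about the same in acetonitrile and in toluene: 0.4 kcal/mol apart.

A: Charges are IAO charges.

B: The labelled atoms are the silicon Si1 and the nitrogen N5, carbon C7 and oxygen O6 of the amide unit as drawn: Si1-O6 forms, Si1-N5 breaks, N5-C7 rises to a double bond and C7-O6 drops to a single bond.

A: The labelled atoms bear about as much charge, whatever its sign, at the transition state as at the reactant end of the path.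

B: In every 100 steps computed alike whose labelled atoms bear about as much charge, signs aside, at the transition state, acetonitrile in the conductor-like model lowers the barrier in 46, raises it in 18 and leaves it about the same in 36: this step belongs to the 18 with the higher barrier; in SMD acetonitrile raises this step's barrier.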